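The methoxycarbonyl member: `[CH2:5]=[N+:8]=[N-:1].COC(=O)[CH:6]=[C:9](C)C>>COC(=O)[C@H:6]1[N:1]=[N:8][CH2:5][C:9]1(C)C`

The formyl member: `[CH2:5]=[N+:8]=[N-:1].C[C:9](C)=[CH:6]C=O>>C[C:9]1(C)[CH2:5][N:8]=[N:1][C@@H:6]1C=O`

Read from left to right, both reactions drawn here are of one class: each is a 1,3-dipolar cycloaddition of a diazo compound to an alkene.

Same in both: the diazo partner, diazomethane, a chain of three atoms in which C5 is the methylene end, N8 carries the formal plus charge and N1 the formal minus charge. Same again: the alkene core, with C9-C6 drawn double, two methyl groups on C9 and one hydrogen on C6. Two bonds form in each reaction, C5-C9 and N1-C6. C5-N8 drops to a single bond, and C9-C6 drops to a single bond. Nothing breaks as drawn: every atom of both partners stays in the product.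

The one group that is changed sits on C6. In the methoxycarbonyl member it is a methyl ester: a carbonyl carbon bearing a methoxy oxygen. In the formyl member it is an aldehyde group: a carbonyl carbon bearing a hydrogen. C6 gains the new bond to N1, so the group stands directly on an atom that forms a bond.

Each product is a ring of five atoms, running C5, N8, N1, C6, C9, with a double bond between the two nitrogens. C9 keeps both methyl groups, and C6 keeps the ester in one product and the aldehyde group in the other, outside the ring.

The two barriers have the same kind of zero: the separated molecules; every barrier below is an electronic energy at B3LYP-D3(BJ)/def2-SVP; one set of geometries, from the gas phase, serves both media; no lower barrier is named where the two lie within 1.0 kcal/mol.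

In the gas phase one finds a barrier of 12.3 kcal/mol for the methoxycarbonyl member and of 10.4 kcal/mol for the formyl member; the gap is 1.9 kcal/mol, and the lower barrier is the formyl member's.

In a conductor-like polarizable continuum model of acetonitrile, the methoxycarbonyl member has a barrier of 11.9 kcal/mol and the formyl member one of 9.6 kcal/mol: the two lie 2.3 kcal/mol apart, and the formyl member has the lower barrier.

Set against the gas phase, the conductor-like model of acetonitrile moves the methoxycarbonyl member's barrier by -0.4 kcal/mol and the formyl member's by -0.8 kcal/mol; with its sign, as the formyl member's barrier less the methoxycarbonyl member's, the gap reads -1.9 kcal/mol and then -2.3 kcal/mol: a move of 0.4 kcal/mol.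

Over 122 counted pairs, made of 141 reactions of this class, a single barrier moves by a median of 0.8 kcal/mol, the gap of a pair by a median of 0.5 kcal/mol, signs left aside; eight of ten gaps stay within 1.1 kcal/mol; the order that is called in the gas phase, in 101 pairs, stands in the conductor-like model of acetonitrile in 96, is turned round in none and is too close to call in 5; this pair is one of those counted.

With a further pair of the class in view, the gap in the conductor-like model of acetonitrile is estimated as the gap in the gas phase, plus or minus 1.1 kcal/mol in eight cases of ten; a barrier by itself moves by 0.8 kcal/mol in the median, more than a gap (0.5 kcal/mol) but less than twice as far; these numbers are on the change of medium alone, not on how true the continuum model is.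

The gap of this pair moves by 0.4 kcal/mol, which lies within the 1.1 kcal/mol that covers eight cases of ten; the formyl member has the lower barrier in the gas phase and in the conductor-like model of acetonitrile alike: the order holds.

How often such an estimate holds was counted on some computed cases of the class; for further cases it may hold less often.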